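Given `C[Si:8](C)(C)[C:5](c1ccccn1)=[O:7]>>C[Si:8](C)(C)[O:7][C:5]c1ccccn1`, with the bond Si8-O7 to be made and the bond Si8-C5 to be broken, what are the two structures, and what does each reacting atom bear on either side of the step?

The step drawn here, read from left to right, is a 1,2-shift of silicon from carbon to oxygen in an acylsilane.

Si8-O7 forms, Si8-C5 breaks, and C5-O7 drops to a single bond, in the same step. The reacting atoms are C5, O7 and Si8. The reactant `C[Si:8](C)(C)[C:5](=[O:7])c1ccccn1` is a neutral carbonyl compound with silicon on the carbonyl carbon. C5 has three neighbours: O7 through a double bond, Si8 through a single bond, and a carbon of a pyridine ring through a single bond. That ring carbon stands next to the ring nitrogen. The ring is six-membered, with five carbons and one nitrogen, and none of its atoms carries a label. O7 is terminal, bound to C5 alone. Si8 bears three methyl groups as well as C5, which makes four single bonds at silicon. No hydrogen stands on C5, O7 or Si8, and the structure as drawn carries no formal charge. The ring nitrogen has no bond to any reacting atom on either side of the step.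

The product `C[Si:8](C)(C)[O:7][C:5]c1ccccn1` is a neutral siloxycarbene. Its new bond joins O7 to Si8, so O7 now bears two neighbours, C5 and Si8, and Si8 bears O7 and the three methyl groups. C5 now bears two neighbours, O7 and the pyridine ring, and it is the carbene carbon.

On geometries from B3LYP-D3(BJ)/def2-SVP throughout: electronic energies in the gas phase, with barriers from the reactant at its lowest located minimum.

At M06-2X/def2-TZVP this step's barrier is 34.9 kcal/mol, at ωB97M-V/def2-TZVP 34.7 kcal/mol: a move by -0.2 kcal/mol.

Over 43 steps of the class, computed alike, that change has a median of -0.2 kcal/mol; its middle eight tenths run from -0.5 kcal/mol to 0.0 kcal/mol: this step lies inside that span.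

Between M06-2X/def2-TZVP and ωB97M-V/def2-TZVP the class's median move is small, -0.2 kcal/mol: on a next step of this class computed alike it is the allowance that counts: 0.3 kcal/mol around the barrier at M06-2X/def2-TZVP with the median added, as in eight of ten or more of these steps.

On this step itself 34.9 kcal/mol with the median added gives 34.7 kcal/mol, 0.0 kcal/mol from the 34.7 kcal/mol at ωB97M-V/def2-TZVP: within that allowance; without the median added the miss is 0.2 kcal/mol; this step is one of the 43 steps counted.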